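Which way round does a butyl-bearing terminal alkyne add across this methyl-substituted ylide, and how high is the barrier each way?

Good question; let us begin with the drawings, before any energy comes in. One partner is `C/[N+:7]([CH2-:5])=[CH:4]/C`. Its three-atom core runs C5, N7, C4. C5 is a methylene end with two hydrogens, and it carries the formal negative charge. N7 carries the formal positive charge and a methyl group, and it is double-bonded to C4. C4 has one hydrogen and a methyl group. The other partner is `CCCC[C:8]#[CH:6]`. Here C6 is the terminal carbon with its hydrogen, C8 carries the butyl chain, and a triple bond joins the two. Each partner thus has one substituted end and one unsubstituted end.

Two pairs of ends can meet in two ways, and each way closes a five-membered ring that contains N7. One pairing is `C/[N+:7]([CH2-:5])=[CH:4]/C.CCCC[C:8]#[CH:6]>>CCCC[C:8]1=[CH:6][C@@H:4](C)[N:7](C)[CH2:5]1`. Here C4-C6 and C5-C8 form, and the substituted carbon of the ylide meets the unsubstituted carbon of the alkyne. Its product is `CCCC[C:8]1=[CH:6][C@@H:4](C)[N:7](C)[CH2:5]1`, where C6 stands between C4 and C8. We call this the substituted carbon at unsubstituted carbon path. The other pairing is `C/[N+:7]([CH2-:5])=[CH:4]/C.CCCC[C:8]#[CH:6]>>CCCC[C:8]1=[CH:6][CH2:5][N:7](C)[C@@H:4]1C`. Here C4-C8 and C5-C6 form, and the two substituted carbons meet. Its product is `CCCC[C:8]1=[CH:6][CH2:5][N:7](C)[C@@H:4]1C`, where C4 and C8 are bonded directly. We call this the substituted carbon at substituted carbon path. On either path C4-N7 drops to a single bond, and the triple bond of the alkyne becomes a double bond.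

What would one expect from these drawings alone? The forecaster reasoned that pairing C4 with C8 would force the methyl group and the butyl chain into the same region of one forming bond. It argued that the other pairing would spread the two alkyl groups over different forming bonds. It reasoned as well that the alkyl group on C8 would push the empty-orbital coefficient of the alkyne toward C6, which is probably mistaken, since it is the filled-orbital coefficient that an alkyl group usually pushes that way. It held that the methyl group on C4 should enhance the donor character of that ylide terminus, which is probably mistaken too, since such a group tends to make the far end, C5, the better donor. From these premises the forecaster thought that the strongest overlap would lie between C4 and C6. The forecaster expected that the substituted carbon at unsubstituted carbon path would have the lower barrier.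

Now the barriers. The setting, unless another is named: electronic energy, ωB97M-V/def2-TZVP//B3LYP-D3(BJ)/def2-SVP, the gas phase, with a barrier measured from the separated molecules. The blind forecast that the substituted carbon at unsubstituted carbon path would have the lower barrier does not hold: the barrier in electronic energy above the separated molecules at ωB97M-V/def2-TZVP//B3LYP-D3(BJ)/def2-SVP in the gas phase on the substituted carbon at substituted carbon path, 2.7 kcal/mol, and that on the substituted carbon at unsubstituted carbon path, 2.9 kcal/mol, are about the same.

Read as a single gap, the barrier in electronic energy above the separated molecules at ωB97M-V/def2-TZVP//B3LYP-D3(BJ)/def2-SVP in the gas phase of the substituted carbon at unsubstituted carbon path and that of the substituted carbon at substituted carbon path lie 0.2 kcal/mol apart, which counts as about the same. The substituted carbon at substituted carbon path and the substituted carbon at unsubstituted carbon path lie too close to name a winner. Turning to the products, the reaction energy in electronic energy between the separate, relaxed molecules of the two sides at ωB97M-V/def2-TZVP//B3LYP-D3(BJ)/def2-SVP in the gas phase on the substituted carbon at substituted carbon path, -84.9 kcal/mol, and that on the substituted carbon at unsubstituted carbon path, -84.6 kcal/mol, are about the same.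

What do the two transition states look like from the inside? At each one the reacting atoms form a ring of five atoms. Two terms are needed from here on: by bond order is meant the Wiberg bond order in the IAO basis, by charge the IAO charge, at B3LYP-D3(BJ)/def2-SVP. As for the place on the path, the transition state is early in both paths. Each path has two bonds to make. How do they share the work? At the transition state of the substituted carbon at unsubstituted carbon path, C5-C8 and C4-C6 are about equally far along, and at the transition state of the substituted carbon at substituted carbon path, C5-C6 and C4-C8 are about equally far along. The two paths are about the same in the mean share of their change in bond order that the two forming bonds have made, the charge on C4, the charge on C5 and the synchronicity, all at the transition state.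

Now look at the two alkyne carbons, whose partners differ between the pairings. One pairing shows a charge of -0.29 e on C6 at the transition state of the substituted carbon at unsubstituted carbon path and a charge of -0.07 e on C8. The other pairing shows a charge of -0.28 e on C6 at the transition state of the substituted carbon at substituted carbon path and a charge of -0.08 e on C8.

Finally, the barrier in electronic energy above the separated molecules at B3LYP-D3(BJ)/def2-SVP in the gas phase on the substituted carbon at substituted carbon path, 0.1 kcal/mol, and that on the substituted carbon at unsubstituted carbon path, 0.3 kcal/mol, are about the same.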